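`[H]/[C-:2]=[N+:4](\N)C(N)=O.[CH4:8]`

Notes on methane insertion, two members. Reading the drawings first: C2 carries one hydrogen and is double-bonded to N4, with the formal minus on C2 and the formal plus on N4. N4 also bears an amino group and one further group: carbamoyl in `[H]/[C-:2]=[N+:4](\N)C(N)=O`, formyl in `[H]/[C-:2]=[N+:4](\N)C=O`. The other partner in both is methane, `[CH4:8]`. In both members C2-H8 and C2-C8 form, C8-H8 breaks, and C2-N4 drops to a single bond. For the carbamoyl member the whole step is `[H]/[C-:2]=[N+:4](\N)C(N)=O.[CH4:8]>>NC(=O)[N:4](N)[CH2:2][CH3:8]`. At the transition state three of the four named atoms form a ring, and a changing bond lies outside it.

The one change is the group on N4. That nitrogen sits right next to C2, the atom where both new bonds form.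

The forecaster pictured C2 as a carbene carbon whose empty orbital would be fed by the lone pair of N4. The forecaster reasoned that the barrier would depend on how electrophilic C2 stays. It reasoned that both acyl groups would compete with C2 for that lone pair. The forecaster judged formyl the stronger acceptor, because the terminal amino nitrogen of carbamoyl should already donate into its carbonyl. The forecaster concluded that formyl on N4 would leave C2 more electrophilic and give the lower barrier. The forecaster guessed the size of the gap by reasoning that the effect would have to pass through one nitrogen and would compare two acyl groups.

What follows is electronic energy at ωB97M-V/def2-TZVP on geometries from B3LYP-D3(BJ)/def2-SVP in the gas phase wherever nothing else is named, with each barrier counted from the complex of the two partners. The blind forecast that the formyl member would have the lower barrier holds: the barrier in electronic energy above the complex of the two partners at ωB97M-V/def2-TZVP//B3LYP-D3(BJ)/def2-SVP in the gas phase for the formyl member, 24.1 kcal/mol, is lower than that for the carbamoyl member, 28.9 kcal/mol. Swapping carbamoyl for formyl on N4, the barrier in electronic energy above the complex of the two partners at ωB97M-V/def2-TZVP//B3LYP-D3(BJ)/def2-SVP in the gas phase of the formyl member lies 4.8 kcal/mol below that of the carbamoyl member. On the size of that gap, the blind forecast of 2.5 kcal/mol for the gap by which the formyl member would lie below the other, both barriers taken in electronic energy above the complex of the two partners at ωB97M-V/def2-TZVP//B3LYP-D3(BJ)/def2-SVP in the gas phase, came out 2.3 kcal/mol too small.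

Next, the two transition states, bond by bond: C2-H8, C2-C8 and C8-H8, then the charges on those atoms. By bond order is meant the Wiberg bond order in the IAO basis, by charge the IAO charge, at B3LYP-D3(BJ)/def2-SVP. The two members are about the same in the share of its change in bond order that C2-H8 has made, the share of its change in bond order that C2-C8 has made, the share of its change in bond order that C8-H8 has made, the charge on C2, the charge on H8 and the charge on C8, all at the transition state.

Now the product end of the path. The reaction energy in electronic energy between the minima at the two ends of the path at ωB97M-V/def2-TZVP//B3LYP-D3(BJ)/def2-SVP in the gas phase for the formyl member, -60.7 kcal/mol, is lower than that for the carbamoyl member, -51.2 kcal/mol.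

One more check, the barriers from the method behind the geometries. The calculation also gives a barrier for the carbamoyl member of 24.5 kcal/mol in electronic energy above the complex of the two partners at B3LYP-D3(BJ)/def2-SVP in the gas phase. Beside it stands a barrier for the formyl member of 18.9 kcal/mol in electronic energy above the complex of the two partners at B3LYP-D3(BJ)/def2-SVP in the gas phase.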